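The forecaster reasoned from the drawing alone, and it thought first of the bridge across the ring. The drawing, with labels on the reacting atoms, is this: `COC(=O)[C:3]1=[CH:2][C@@H:1]2[C@@](C)(OC)C[C@H:8]1[O:7][C:6]2=O>>COC(=O)[C:3]1=[CH:8]C[C@](C)(OC)[CH:1]=[CH:2]1.O=[C:6]=[O:7]`. As drawn, from left to right, this step is a retro-Diels-Alder loss of carbon dioxide from the bicyclic adduct of a 2-pyrone and an alkene.

What can be read off the structures? The reactant holds a six-membered carbocycle spanned by a lactone bridge. The bridge runs from C1 through the carbonyl carbon C6 and the oxygen O7 to C8. The alkene joins C2 and C3, and the ester group stands on C3. The quaternary ring carbon bonded to C1 carries a methyl and a methoxy group, and a methylene group links it to C8. On the product side the bridge has left as a separate molecule. C1-C6 and C8-O7 break. In the ring, C1-C2 and C3-C8 rise to double bonds, and C2-C3 drops to a single bond. In the departing fragment, O7-C6 rises to a double bond.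

How high should the barrier be? The forecaster reasoned that allylic positions at C1 and C8 would spread the character developing in each stretching bond into the alkene. That should lower the barrier relative to a saturated lactone. The ester group on C3 was thought to help stabilise the developing diene. The forecaster inferred a single figure for the barrier from these points.

How long should the two breaking bonds be at the transition state? The forecaster reasoned that C1-C6 would be stretched to the longer distance of the two, owing to its larger equilibrium length. C8-O7 was thought to be the weaker bond, and it should reach the shorter distance.

Where should the transition state lie between the two ends? The forecaster judged the two bonds to be only mildly out of step, so the geometry should sit roughly midway between reactant and product.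

What motion carries the molecule across? The path has a single stage, with a single imaginary frequency of 529i cm-1. C1-C6 makes up 64% of the stretching of the two breaking bonds in the imaginary mode, and C8-O7 makes up 36% of the stretching of the two breaking bonds in the imaginary mode.

How long is the carbon-carbon bond at the saddle point? The path opens with C1-C6 at 1.53 Å at the reactant end of the path and reaches C1-C6 at 1.83 Å at the transition state. The forecast of 2.25 Å for C1-C6 was 0.42 Å too long.

And the carbon-oxygen bond? Its path opens with C8-O7 at 1.45 Å at the reactant end of the path and arrives at C8-O7 at 2.14 Å at the transition state. On this distance, the forecast of 2.05 Å for C8-O7 was 0.09 Å too short, which counts as a hit.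

How far has the bonding changed at that point? For this question, the charges are IAO charges and the bond orders are of Wiberg's kind, in the IAO basis, at B3LYP-D3(BJ)/def2-SVP. The breaking pair stands at a bond order of 0.55 for C1-C6 at the transition state and a bond order of 0.28 for C8-O7. The ring bonds show a bond order of 1.31 for C1-C2, a bond order of 1.37 for C3-C8 and a bond order of 1.38 for C2-C3. The departing fragment shows a bond order of 1.53 for O7-C6. C1-C6 stands at 41% of its change in bond order, while C8-O7 stands at 69% of its change in bond order. C8-O7 is further along than C1-C6 at the transition state. The two bonds are more out of step than the forecaster expected. The two breaking bonds have made 55% of their change in bond order on average at the transition state. The blind forecast that the transition state would be central holds: this is a central transition state.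

What happens to the charge on the departing oxygen? The path runs from O7 with a charge of -0.33 e at the reactant end of the path to O7 with a charge of -0.42 e at the transition state. On the carbon that leaves with it, the path runs from C6 with a charge of 0.52 e at the reactant end of the path to C6 with a charge of 0.54 e at the transition state.

That leaves the energies. The level is ωB97M-V/def2-TZVP//B3LYP-D3(BJ)/def2-SVP in the gas phase and the energies are given in electronic energy with zero-point energy, unless something else is named; a barrier is counted from the reactant at its lowest located minimum. For the step as a whole, the calculation has a reaction energy in electronic energy with zero-point energy between the separate, relaxed molecules of the two sides at ωB97M-V/def2-TZVP//B3LYP-D3(BJ)/def2-SVP in the gas phase that comes to -4.6 kcal/mol. The climb to the saddle point comes out as a barrier in electronic energy with zero-point energy above the reactant at its lowest located minimum at ωB97M-V/def2-TZVP//B3LYP-D3(BJ)/def2-SVP in the gas phase that comes to 35.2 kcal/mol. The blind forecast of 32.0 kcal/mol for the barrier in electronic energy with zero-point energy above the reactant at its lowest located minimum at ωB97M-V/def2-TZVP//B3LYP-D3(BJ)/def2-SVP in the gas phase was 3.2 kcal/mol too low.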